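Ring first. In `[CH:1]#[N+:3][NH-:7].CC(C)C[C:2]#[CH:9]>>CC(C)C[c:2]1[cH:1][n:3][nH:7][cH:9]1`, the atoms to watch are C1, N3, N7, C9 and C2, and at the saddle point these reacting atoms form a ring of five. Going through the drawing: in the left-hand partner, C1 is triple-bonded to N3, which carries the formal plus charge, and N3 is bonded to N7, which carries a hydrogen and the formal minus charge. In the other partner, C2 and C9 are the two carbons of a triple bond; C2 carries the isobutyl group and C9 a hydrogen. Two bonds form, C1-C2 and N7-C9, and they join the two molecules at both ends. The product is a neutral five-membered ring containing C2 with its isobutyl group, C1, N3, N7 with its hydrogen, and C9. The step drawn here, read from left to right, is a 1,3-dipolar cycloaddition of a nitrile imine to an alkyne.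

The saddle point and the minima on both sides were optimised at B3LYP-D3(BJ)/def2-SVP, in the gas phase. Every other level here is a single point on those structures. Two such levels come in. What does the barrier of this one step come to at each level? If the basis set is swapped and the functional kept, in which direction does the barrier shift, and by how much? If the functional is swapped and the basis set kept, what then? And what is the reaction energy at each level? For these notes, unless something else is named, an energy here is an electronic energy at B3LYP-D3(BJ)/def2-SVP in the gas phase and a barrier is counted from the separated molecules.

Note to self: shifts go down first, values after. The first swap is B3LYP-D3(BJ)/6-31G(d), which keeps the functional of the geometry's level and has a different basis set. In the calculation, in electronic energy in the gas phase, the change from B3LYP-D3(BJ)/def2-SVP to B3LYP-D3(BJ)/6-31G(d)//B3LYP-D3(BJ)/def2-SVP lowers the barrier, counted from the separated molecules, by 1.5 kcal/mol. The second swap is PBE0-D3(BJ)/def2-SVP, which keeps the basis set of the geometry's level and has a different functional. Here the computed result is that in electronic energy in the gas phase, the change from B3LYP-D3(BJ)/def2-SVP to PBE0-D3(BJ)/def2-SVP//B3LYP-D3(BJ)/def2-SVP moves the barrier, counted from the separated molecules, by 0.6 kcal/mol: the two values count as about the same.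

Now the barriers themselves, with the geometry's own level at the head of the line and the two swaps in the same order. As computed, keeping the structures of the saddle point and of the minima on both sides as B3LYP-D3(BJ)/def2-SVP gave them, the barrier in electronic energy above the separated molecules in the gas phase is 7.8 kcal/mol at B3LYP-D3(BJ)/def2-SVP, 6.3 kcal/mol at B3LYP-D3(BJ)/6-31G(d) and 7.2 kcal/mol at PBE0-D3(BJ)/def2-SVP.

Now the reaction energies, in that same order of levels. The calculation places the step at a reaction energy of -108.0 kcal/mol between the separate, relaxed molecules of the two sides, in electronic energy at B3LYP-D3(BJ)/def2-SVP in the gas phase. With the basis set swapped, the computed value is a reaction energy of -108.9 kcal/mol between the separate, relaxed molecules of the two sides, in electronic energy at B3LYP-D3(BJ)/6-31G(d)//B3LYP-D3(BJ)/def2-SVP in the gas phase. With the functional swapped, the step comes out at a reaction energy of -119.2 kcal/mol between the separate, relaxed molecules of the two sides, in electronic energy at PBE0-D3(BJ)/def2-SVP//B3LYP-D3(BJ)/def2-SVP in the gas phase.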